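`O=[C:7]=[C:5](F)F.CO[C:3]#[CH:1]`

What does exchanging the methoxy group on C3 of the alkyne for a trifluoromethyl group do to its ring closure with a ketene? The one change is the group on C3; everything else in the two reactions is alike. The ketene is `O=C=C(F)F` in both. The alkyne is `[CH:1]#[C:3]OC` in the methoxy member and `[CH:1]#[C:3]C(F)(F)F` in the trifluoromethyl member. In the methoxy member an oxygen atom ties the group to C3; in the trifluoromethyl member a carbon atom bearing three fluorines does. The methoxy reaction, with labels on the reacting atoms, is `O=[C:7]=[C:5](F)F.CO[C:3]#[CH:1]>>CO[C:3]1=[CH:1][C:5](F)(F)[C:7]1=O`, and the trifluoromethyl reaction is `O=[C:7]=[C:5](F)F.FC(F)(F)[C:3]#[CH:1]>>O=[C:7]1[C:5](F)(F)[CH:1]=[C:3]1C(F)(F)F`. Two bonds form: C5-C1 and C7-C3. C5 is the ketene carbon that bears the two fluorines, C7 is the ketene carbon that bears the oxygen, and C1 is the alkyne carbon that bears the hydrogen. Each product, `CO[C:3]1=[CH:1][C:5](F)(F)[C:7]1=O` and `O=[C:7]1[C:3](C(F)(F)F)=[CH:1][C:5]1(F)F`, holds a four-membered ring. The varied group therefore sits on a reacting atom: C3 is one end of a new bond.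

How high is the barrier with each group? Which of the two new bonds has come further at each transition state? What charge do the alkyne carbons carry there? Where does each step end?

The barrier comes in here. Unless something else is named, barriers are counted from the separated molecules and given in electronic energy, in the gas phase, at ωB97M-V/def2-TZVP//B3LYP-D3(BJ)/def2-SVP. In the calculation, from the methoxy member to the trifluoromethyl member the barrier in electronic energy above the separated molecules at ωB97M-V/def2-TZVP//B3LYP-D3(BJ)/def2-SVP in the gas phase goes up by 6.2 kcal/mol, from 6.8 kcal/mol to 13.0 kcal/mol.

Now the two transition states. Charges are IAO charges and bond orders are Wiberg bond orders in the IAO basis, at B3LYP-D3(BJ)/def2-SVP. In the optimised structures, the transition state is early in both members. The group stands on C3. The bond to ask about now is C7-C3, set beside C5-C1. At the transition state of the methoxy member, C5-C1 is less advanced than C7-C3, and C7-C3 is further along than C5-C1 at the transition state of the trifluoromethyl member. For the pair as a whole, the two members are about the same in the mean share of their change in bond order that the two forming bonds have made and the charge on C5, all at the transition state. How evenly do the two bonds change in each member? Here the synchronicity at the transition state of the methoxy member, 0.40, is smaller than that at the transition state of the trifluoromethyl member, 0.52. Then the end of the step: the reaction energy in electronic energy between the separate, relaxed molecules of the two sides at ωB97M-V/def2-TZVP//B3LYP-D3(BJ)/def2-SVP in the gas phase for the methoxy member, -84.4 kcal/mol, is lower than that for the trifluoromethyl member, -73.3 kcal/mol.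

Next come the charges at the transition state. On the atom that carries the group, the charge on C3 at the transition state of the methoxy member, 0.22 e, is more positive than that at the transition state of the trifluoromethyl member, -0.07 e. At the other end of that new bond, the charge on C7 at the transition state of the trifluoromethyl member, 0.27 e, is more positive than that at the transition state of the methoxy member, 0.24 e. On the alkyne carbon that bears the hydrogen, the charge on C1 at the transition state of the trifluoromethyl member, -0.08 e, is more positive than that at the transition state of the methoxy member, -0.22 e.

Does the barrier go with the charge on C1 in this pair?

In this pair the lower barrier in electronic energy above the separated molecules at ωB97M-V/def2-TZVP//B3LYP-D3(BJ)/def2-SVP in the gas phase goes with the more negative charge on C1 at the transition state.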